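The step `C[Si](C)(C)[C@H:6]1[C:1](=O)[CH:2]=[C:8]1C(F)F>>C[Si](C)(C)/[CH:6]=[C:8](/C(F)F)[CH:2]=[C:1]=O` puts a trimethylsilyl group on C6 and a difluoromethyl group on C8, and these two ring carbons are bonded to one another. C6 also carries one hydrogen and is drawn as a stereocentre; its other ring neighbour is C1, the carbonyl carbon. C2 carries one hydrogen and stands between C1 and C8, joined to C8 by the ring double bond. The reactant holds a four-membered ring, and the product holds none. Reading across the arrow, C1-C6 breaks. C1-C2 rises to a double bond, C8-C6 rises to a double bond, and C2-C8 drops to a single bond. The oxygen stays on C1 throughout. The step drawn here, read from left to right, is an electrocyclic ring opening of a cyclobutenone to a vinylketene.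

The saddle point between these structures and the minima on both sides were optimised at B3LYP-D3(BJ)/def2-SVP; every other level named below is a single point on those geometries. How high does the saddle point lie above the reactant? How far does that figure differ when the energy is taken at another level? And on which side of zero does the reaction energy fall at each level? Unless something else is named, an energy here is an electronic energy at B3LYP-D3(BJ)/def2-SVP in the gas phase, and a barrier is counted from the reactant at its lowest located minimum.

The shifts come before the barriers themselves. With another functional on the same basis set, going from B3LYP-D3(BJ)/def2-SVP to PBE0-D3(BJ)/def2-SVP//B3LYP-D3(BJ)/def2-SVP, in electronic energy in the gas phase, raises the barrier, counted from the reactant at its lowest located minimum, by 2.9 kcal/mol. Where the basis set differs as well, going from B3LYP-D3(BJ)/def2-SVP to PBE0-D3(BJ)/def2-TZVP//B3LYP-D3(BJ)/def2-SVP, in electronic energy in the gas phase, moves the barrier, counted from the reactant at its lowest located minimum, by 0.2 kcal/mol, which counts as about the same. With a third functional, on the basis set of the geometry's own level, going from B3LYP-D3(BJ)/def2-SVP to ωB97X-D/def2-SVP//B3LYP-D3(BJ)/def2-SVP, in electronic energy in the gas phase, raises the barrier, counted from the reactant at its lowest located minimum, by 5.6 kcal/mol.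

Now the barriers themselves, in the same order of levels. With the saddle point and the minima on both sides kept as optimised at B3LYP-D3(BJ)/def2-SVP, the barrier in electronic energy above the reactant at its lowest located minimum in the gas phase comes to 23.9 kcal/mol at B3LYP-D3(BJ)/def2-SVP, 26.9 kcal/mol at PBE0-D3(BJ)/def2-SVP, 24.1 kcal/mol at PBE0-D3(BJ)/def2-TZVP and 29.5 kcal/mol at ωB97X-D/def2-SVP.

Now the reaction energies, in that order again. The step comes out with a -3.3 kcal/mol reaction energy in electronic energy between the separate, relaxed molecules of the two sides at B3LYP-D3(BJ)/def2-SVP in the gas phase. The first two single points return a 1.4 kcal/mol reaction energy in electronic energy between the separate, relaxed molecules of the two sides at PBE0-D3(BJ)/def2-SVP//B3LYP-D3(BJ)/def2-SVP in the gas phase and a -2.1 kcal/mol reaction energy in electronic energy between the separate, relaxed molecules of the two sides at PBE0-D3(BJ)/def2-TZVP//B3LYP-D3(BJ)/def2-SVP in the gas phase. The series closes with a 1.8 kcal/mol reaction energy in electronic energy between the separate, relaxed molecules of the two sides at ωB97X-D/def2-SVP//B3LYP-D3(BJ)/def2-SVP in the gas phase.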